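`COC(OC)[C@H:9]([CH:4]=[CH2:2])[O:3][C:7](C)=[CH2:8]`

Put yourself in the forecaster's seat, with nothing but the drawn structures in front of you. The forecaster thought at once of a shift around a cyclic array of six atoms, with everything happening in one pass. It reasoned that the ring atoms would be O3, C7, C8, C2, C4 and C9.

Before we follow that reasoning, read the structures yourself. The reactant is `COC(OC)[C@H:9]([CH:4]=[CH2:2])[O:3][C:7](C)=[CH2:8]` and the product is `COC(OC)/[CH:9]=[CH:4]\[CH2:2][CH2:8][C:7](C)=[O:3]`. C9 carries the allylic oxygen O3, the vinyl group made of C4 and C2, and the dimethyl acetal carbon. O3 is tied to C7, which bears a methyl group and the methylene end C8. What has to happen? C8-C2 forms. O3-C9 breaks. C7-O3 rises to a double bond, and C9-C4 rises to a double bond. C8-C7 drops to a single bond, and C4-C2 drops to a single bond. The reacting atoms form a ring of six atoms, and its shape is a boat.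

How high a barrier did the forecaster think of? The forecaster reasoned that the methyl group on C7 would help the developing ketone and take something off the barrier. It reasoned that the boat should cost extra over a chair, and that the acetal group on C9 would add to this cost. From there it guessed its barrier for the boat.

And the geometry? The forecaster expected the two bond changes to run fairly evenly, with the carbon-oxygen cleavage somewhat further on than the carbon-carbon formation. It reasoned that oxygen would steady the partial charge at the allylic end. The forecaster pictured the breaking bond stretched but still short, and it expected the forming bond to be the longer of the two. Overall, it guessed a transition state midway between the two sides.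

Now to the calculated saddle point, which carries a single imaginary frequency of 394i cm-1. Where does the forming bond stand? The optimised structure has a C8-C2 distance of 2.44 Å at the transition state. On that length, the forecast of 2.25 Å for C8-C2 is 0.19 Å shorter than the calculated value. The breaking bond comes next, with an O3-C9 distance of 1.95 Å. The forecast of 1.95 Å for O3-C9 is exactly the calculated value and counts as a hit.

How far have the two bonds come? A word on the bookkeeping: charges are IAO charges and bond orders are Wiberg bond orders in the IAO basis, at B3LYP-D3(BJ)/def2-SVP. In these terms C8-C2 has made 28% of its change in bond order at the transition state, and O3-C9 has made 57% of its change in bond order. You can also take the mean: on average the two forming and breaking bonds stand at 42% of their change in bond order. As to where the saddle point lies on the path, the blind forecast that the transition state would be central holds: this is a central transition state.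

That leaves the energy. The convention is this: what follows is electronic energy at ωB97M-V/def2-TZVP on geometries from B3LYP-D3(BJ)/def2-SVP in the gas phase wherever nothing else is named, with each barrier counted from the reactant at its lowest located minimum. For the product side the calculation finds a reaction energy of -18.1 kcal/mol in electronic energy between the separate, relaxed molecules of the two sides at ωB97M-V/def2-TZVP//B3LYP-D3(BJ)/def2-SVP in the gas phase. What does the climb to the boat cost? It comes out as a 36.1 kcal/mol barrier in electronic energy above the reactant at its lowest located minimum at ωB97M-V/def2-TZVP//B3LYP-D3(BJ)/def2-SVP in the gas phase. Set against this number, the blind forecast of 31.0 kcal/mol for the barrier in electronic energy above the reactant at its lowest located minimum at ωB97M-V/def2-TZVP//B3LYP-D3(BJ)/def2-SVP in the gas phase lies 5.1 kcal/mol under the calculated value.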